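`[CoH:5]<-1(<-[C-]#[O+])(<-[P:3](c2ccccc2)(C)C)(<-[CH:2](CN2[C@H](CN(CC=C)CC2)C2NCCN=2)=[CH2:4]1)<-[C-]#[O+]`

Every ligand on Co5 other than H5 and the alkene remains on the metal on both sides of this step, and the chain on C2 keeps its piperazine ring, its allyl group and its dihydroimidazole ring. The step is `[CoH:5]<-1(<-[C-]#[O+])(<-[P:3](c2ccccc2)(C)C)(<-[CH:2](CN2[C@H](CN(CC=C)CC2)C2NCCN=2)=[CH2:4]1)<-[C-]#[O+]>>[Co:5](<-[C-]#[O+])(<-[C-]#[O+])(<-[P:3](c1ccccc1)(C)C)[C@@H:2]([CH3:4])CN1[C@H](CN(CC=C)CC1)C1NCCN=1`. What happens here is a hydride shift from cobalt to the end carbon of a bound alkene. At the start Co5 bears dimethylphenylphosphine and two carbon monoxide ligands, alongside H5 and the alkene C2-C4. C4-H5 forms while Co5-H5 and Co5-C4 turn into an agostic contact. At the end H5 and C4 are held by Co5 in an agostic contact that is not drawn. Both energies and geometries come from the neural network potential OrbMol v2; OrbMol v2 approximates ωB97M-V/def2-TZVPD, and a small network trained at that level on like steps corrected both geometries and energies. The complex was treated as a singlet at all three points, and one arrangement of the ligands was computed. No other reactive group of the molecule was tried.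

The forecaster saw the drawing, the kind of step, the method and a note on the starting form, but no number. The forecaster read the start as a crowded, electron-rich cobalt hydride in which the carbonyl ligands drew away some density and the phosphine donated strongly. It reasoned that the phosphine, lying opposite H5, weakened Co5-H5 a little and made H5 more hydridic, which helped the transfer. It judged that turning the alkene into a plane with Co5-H5, at the price of some back-donation, accounted for much of the barrier, while the hydrogen shift itself came easily. It treated the chain on C2 as a spectator that added steric strain, and it expected a moderate barrier. It reasoned that the electron-poor alkyl gained a strong Co5-C2 bond and a C4-H5 bond, lost Co5-H5 and the hold on the alkene, and recovered some stabilisation through an agostic contact, and it placed the step close to thermoneutral, slightly uphill. For the saddle point it expected a tight, hydride-bridged structure with Co5-H5 only modestly stretched and C4-H5 still long.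

Gas-phase electronic energy is meant, measured from the starting minimum. The calculation gives a climb of 6.4 kcal/mol to the saddle point and 7.5 kcal/mol for the reverse step. The path was traced from one initial conformer. The guess for the barrier, 11.0 kcal/mol, turned out 4.6 kcal/mol too high. The second minimum sits 1.1 kcal/mol below the first; for end minus start the guess came to 1.0 kcal/mol, 2.1 kcal/mol too high. C4-H5 moves from 1.63 Å in the transition structure to 1.16 Å after the step; for C4-H5 in the transition structure the guess came to 1.72 Å, 0.09 Å too long. Before the step Co5-H5 is 1.46 Å, at the saddle point 1.49 Å, after the step 1.76 Å; on Co5-H5 at the saddle point the forecaster named 1.53 Å, which is 0.04 Å too long. Co5-C4 stands at 2.10 Å at the transition state, against 2.08 Å before the step and 2.21 Å after the step. At the saddle point Co5-C2 is 2.08 Å, after the step 1.96 Å, and C2-C4 is 1.39 Å before the step, 1.40 Å at the saddle and 1.50 Å after the step. Before the step Co5-P3 is 2.21 Å, at the saddle point 2.18 Å, after the step 2.17 Å, and at the saddle point the angle C2-Co5-H5 comes to 86°. The alkene starts turned across the bond from Co5 to H5 and has not fully lined up at the transition state. At the start P3 stands opposite H5 on Co5, and at the end it stands beside H5. Electronic energies contain no zero-point energy, and a hydrogen moves in this step. Which carbon ends on cobalt was set by the drawing and not found by the calculation.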